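In `C[C:9](=O)[CH:3](CN)[CH3:2]>>C[CH:9]=O.NC[CH:3]=[CH2:2]`, C9-H2 forms, C2-H2 breaks and C3-C9 breaks. The steps classed with this one are steps that start from one molecule, taken from two public data sets and computed anew; they share one pattern of bonds with it: a carbon-hydrogen bond forms, a carbon-carbon bond breaks, a carbon-hydrogen bond breaks and a carbon-carbon single bond becomes a double bond. For the class it counts which bonds change and which of them share an atom, nothing else in the molecule; no member has more than 10 non-hydrogen atoms. The reactant is a single open-chain molecule, an amino ketone. Its carbonyl carbon C9 bears the carbonyl oxygen and a methyl group, and its bond to C3 joins the acetyl group to the rest of the chain. C3 is a methine carbon with four neighbours: C9, the methyl carbon C2, an aminomethyl group and one hydrogen. C2 carries three hydrogens, and H2 is one of them. The primary amino group stands one carbon away from C3, on the aminomethyl arm. H2 passes from C2 to C9. The C3-C2 bond rises to a double bond. The step gives two molecules. The acetyl fragment becomes acetaldehyde, with the former H2 now on C9 as the aldehyde hydrogen. The other product is allylamine, whose new feature is the terminal double bond: C3 bears one hydrogen and the aminomethyl group, and C2 is a methylene end. At the saddle point the reacting atoms C9, H2, C2 and C3 form a ring of four atoms. Electronic energies in the gas phase, barriers from the minimum at the reactant end of the path; both levels on geometries from B3LYP-D3(BJ)/def2-SVP. From B3LYP/def2-SVP to B3LYP-D3(BJ)/def2-SVP this step's barrier goes from 82.9 kcal/mol to 83.2 kcal/mol: by +0.3 kcal/mol. That move has a median of -0.2 kcal/mol in its class (309 steps computed alike) and runs from -0.6 kcal/mol to +0.3 kcal/mol in eight of ten: this step lies at the upper edge of that span. A small median move, -0.2 kcal/mol: the allowance is what to mind; for a next step of this class computed alike, add the class's median to its barrier at B3LYP/def2-SVP and allow 0.5 kcal/mol either way for the barrier at B3LYP-D3(BJ)/def2-SVP: in the class itself that held for eight of ten or more of the steps. This step's own barriers, 82.9 kcal/mol at B3LYP/def2-SVP and 83.2 kcal/mol at B3LYP-D3(BJ)/def2-SVP, differ by 0.3 kcal/mol; the sum with the median, 82.7 kcal/mol, is 0.5 kcal/mol off, within the allowance; here the barrier at B3LYP/def2-SVP taken as it is lies nearer than the sum. This step is itself among the 309 steps counted.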